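`COC[C:1]1=[CH:6][CH:7]=[CH:8][CH2:9][S:5](=O)(=O)[CH2:2]1`

Notes for later, reading the drawing before anything else. The sulfur S5 carries two oxygens and sits in a seven-membered ring between two methylene carbons, C2 and C9. C2 is bonded to C1, and C1 bears the methoxymethyl group. C1 is also double-bonded to C6. C9 is bonded to C8, and C8 is double-bonded to C7.

The step as drawn: `COC[C:1]1=[CH:6][CH:7]=[CH:8][CH2:9][S:5](=O)(=O)[CH2:2]1>>COC[C:1](/[CH:6]=[CH:7]\[CH:8]=[CH2:9])=[CH2:2].O=[S:5]=O`.

As drawn, from left to right, this step is a cheletropic loss of sulfur dioxide from a 2,7-dihydrothiepine 1,1-dioxide to a hexa-1,3,5-triene whose middle double bond is cis along the chain.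

Reading the two sides against each other, C9-S5 and C2-S5 break. C1-C2, C7-C6 and C9-C8 each rise to a double bond, while C8-C7 and C6-C1 each drop to a single bond.

The forecaster reasoned that a conjugated triene framework at the transition state should make this loss of sulfur dioxide easier than from a five-membered sulfone. It expected relief of the seven-membered ring to help as well. For the reaction energy the forecaster argued that trading carbon-sulfur sigma bonds for pi bonds and a free sulfur dioxide should cost energy. It thought the conjugated triene and the released ring should pull that cost back toward thermoneutral. It expected the cis central double bond to add a small cost.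

Now the energies, and the convention for them: barriers are counted from the reactant at its lowest located minimum; unless something else is named they are given in electronic energy, in the gas phase, at ωB97M-V/def2-TZVP//B3LYP-D3(BJ)/def2-SVP.

For the saddle point itself, the calculation arrives at a barrier in electronic energy above the reactant at its lowest located minimum at ωB97M-V/def2-TZVP//B3LYP-D3(BJ)/def2-SVP in the gas phase that comes to 37.2 kcal/mol. The blind forecast of 27.0 kcal/mol for the barrier in electronic energy above the reactant at its lowest located minimum at ωB97M-V/def2-TZVP//B3LYP-D3(BJ)/def2-SVP in the gas phase lies 10.2 kcal/mol under the calculated value.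

Now the ladder of energy kinds. Zero-point energy is the opening correction, and with it the count stands at a barrier in electronic energy with zero-point energy above the reactant at its lowest located minimum at ωB97M-V/def2-TZVP//B3LYP-D3(BJ)/def2-SVP in the gas phase that comes to 34.5 kcal/mol. Enthalpy brings a barrier in enthalpy above the reactant at its lowest located minimum at ωB97M-V/def2-TZVP//B3LYP-D3(BJ)/def2-SVP in the gas phase that comes to 35.0 kcal/mol. The harmonic free energy brings a barrier in free energy (harmonic, 1 atm) above the reactant at its lowest located minimum at ωB97M-V/def2-TZVP//B3LYP-D3(BJ)/def2-SVP in the gas phase that comes to 33.4 kcal/mol. Treating the low modes after Grimme brings a barrier in free energy (low modes after Grimme, 1 atm) above the reactant at its lowest located minimum at ωB97M-V/def2-TZVP//B3LYP-D3(BJ)/def2-SVP in the gas phase that comes to 33.7 kcal/mol.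

The standard state of a free energy is the fixed reference concentration at which each dissolved species is counted. Under that other reference stand a barrier in free energy (harmonic, 1 M) above the reactant at its lowest located minimum at ωB97M-V/def2-TZVP//B3LYP-D3(BJ)/def2-SVP in the gas phase that comes to 33.4 kcal/mol and a barrier in free energy (low modes after Grimme, 1 M) above the reactant at its lowest located minimum at ωB97M-V/def2-TZVP//B3LYP-D3(BJ)/def2-SVP in the gas phase that comes to 33.7 kcal/mol.

Then the question of where the count starts. The path has a starting point of its own, and from it the calculation has a barrier in electronic energy above the minimum at the reactant end of the path at ωB97M-V/def2-TZVP//B3LYP-D3(BJ)/def2-SVP in the gas phase that comes to 35.8 kcal/mol.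

Last, where the step leads. The step carries a reaction energy of 17.2 kcal/mol in electronic energy between the minima at the two ends of the path at ωB97M-V/def2-TZVP//B3LYP-D3(BJ)/def2-SVP in the gas phase. It also carries a reaction energy of 7.1 kcal/mol in electronic energy between the minima at the two ends of the path at B3LYP-D3(BJ)/def2-SVP in the gas phase. Full separation shows a reaction energy of 23.2 kcal/mol in electronic energy between the separate, relaxed molecules of the two sides at ωB97M-V/def2-TZVP//B3LYP-D3(BJ)/def2-SVP in the gas phase. The blind forecast of 6.0 kcal/mol for the reaction energy in electronic energy between the separate, relaxed molecules of the two sides at ωB97M-V/def2-TZVP//B3LYP-D3(BJ)/def2-SVP in the gas phase lies 17.2 kcal/mol under the calculated value.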